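Start with the groups on the reacting atoms, and read them off this reaction: `N#C[C:7]#[N+:5][O-:9].O=C[C:4](Br)=[CH2:1]>>N#C[C:7]1=[N:5][O:9][C@:4](Br)(C=O)[CH2:1]1`. As drawn, from left to right, this step is a 1,3-dipolar cycloaddition of a nitrile oxide to an alkene.

What do you find on the left? One molecule is a short chain running from a cyano group through C7 and N5 to O9. C7 carries the cyano group and is triple-bonded to N5, N5 bears a positive formal charge, and O9 bears a negative one. The other molecule has a carbon-carbon double bond between C1 and C4. C1 is a methylene end, with two hydrogens, while C4 carries a bromine atom and an aldehyde group.

And what do you find on the right? There is one molecule, with C7, N5, O9, C4 and C1 in a ring of five atoms. Which bonds are new? Two bonds form: C7-C1 and O9-C4. Which bonds are gone? No pair of atoms comes apart. C1-C4 drops to a single bond, and C7-N5, triple on the left, is drawn double on the right. The formal charges on N5 and O9 are gone as well. C4 is now bonded to four different partners, namely bromine, the aldehyde group, O9 and C1, and the drawing gives it a defined configuration.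

A reaction energy is the difference between the separate, relaxed molecules of the two sides; the energies are electronic, in the gas phase; the two levels differ in how the energy is computed, not in the structures: the geometries are those of B3LYP-D3(BJ)/def2-SVP. This step's reaction energy is -40.1 kcal/mol at B3LYP-D3(BJ)/def2-SVP and -37.2 kcal/mol at B3LYP-D3(BJ)/def2-TZVP: the reaction energy shifts by +2.9 kcal/mol. Within the class, over 1,539 counted steps, the median shift is +4.4 kcal/mol and eight of ten fall between +3.3 kcal/mol and +5.6 kcal/mol; this step, one of those counted, lies under that span. Given a further step of the class, add 4.4 kcal/mol to the value at B3LYP-D3(BJ)/def2-SVP, and the result estimates that step's reaction energy at B3LYP-D3(BJ)/def2-TZVP, allowing 1.2 kcal/mol (how far that span reaches from its median); that margin is on the change of level alone. Applied to this step, the rule turns -40.1 kcal/mol into -35.7 kcal/mol (plus 4.4 kcal/mol), where B3LYP-D3(BJ)/def2-TZVP gives -37.2 kcal/mol, 1.5 kcal/mol away, outside the margin. This step's reaction energy is better taken from ωB97M-V/def2-TZVP, which on the same geometries gives -50.4 kcal/mol.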